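`CC(C)(C)O[C:3](=[CH2:4])[CH2:5][S:6][C:8]#[N:1]>>CC(C)(C)O[C:3]([CH2:4][N:1]=[C:8]=[S:6])=[CH2:5]`

`O=C[C:3](=[CH2:4])[CH2:5][S:6][C:8]#[N:1]>>O=C[C:3]([CH2:4][N:1]=[C:8]=[S:6])=[CH2:5]`

As drawn, from left to right, either reaction is a [3,3]-sigmatropic rearrangement of an allylic cyanate or thiocyanate to an isocyanate or isothiocyanate.

Both the tert-butoxy member and the formyl member, in the order drawn, share one reacting skeleton. An allyl unit runs from the methylene end C4 through C3 to the methylene C5, with a double bond between C3 and C4. C5 carries the sulfur atom S6, and S6 carries the thiocyanate carbon C8, which is triple-bonded to the nitrogen atom N1. In each reaction the new bond N1-C4 forms and S6-C5 breaks. C3-C4 drops to a single bond, while C5-C3 and C8-S6 each rise to a double bond; N1-C8, triple as drawn, is a double bond in the product. The reacting atoms N1, C8, S6, C5, C3 and C4 form a ring of six atoms at the transition state. The one group that is changed sits on C3: the tert-butoxy member has a tert-butoxy group there, attached through its oxygen atom, and the formyl member has a formyl group, attached through its carbon atom. C3 keeps its three neighbours, and it is bonded directly to C4 and to C5, the two atoms at the bonds that form and break. The products are isothiocyanates: C4 carries N1, C8 links N1 and S6 by double bonds, C5 is a methylene end, and the changed group remains on C3.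

Both members' barriers are counted from the reactant at its lowest located minimum; two barriers that lie 1.0 kcal/mol or less apart count as too close to call; the geometries come from B3LYP-D3(BJ)/def2-SVP for both levels; electronic energy and the gas phase hold for every barrier here.

The barriers at B3LYP/def2-SVP are 23.9 kcal/mol for the tert-butoxy member and 21.5 kcal/mol for the formyl member: the formyl member has the lower one, by 2.4 kcal/mol.

The tert-butoxy member's barrier stands at 22.7 kcal/mol and the formyl member's at 20.1 kcal/mol at B3LYP-D3(BJ)/def2-SVP: the formyl member has the lower one, by 2.6 kcal/mol.

With the change of level the tert-butoxy member's barrier moves by -1.2 kcal/mol and the formyl member's by -1.4 kcal/mol: the gap (the formyl member's barrier less the tert-butoxy member's) goes from -2.4 kcal/mol to -2.6 kcal/mol and so moves by 0.2 kcal/mol.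

Taking the counted pairs of the class together, 206 pairs of 148 reactions, the sizes of the moves have these medians: 1.5 kcal/mol for a barrier, 0.5 kcal/mol for a gap; for eight of ten gaps the move is 1.2 kcal/mol or less; 144 of the pairs have a gap that is called at B3LYP/def2-SVP: at B3LYP-D3(BJ)/def2-SVP the order is kept in 132 of these, turned round in none and too close to call in 12; the count holds this pair too.

As for a further pair of this class, the estimate of the gap at B3LYP-D3(BJ)/def2-SVP is the gap at B3LYP/def2-SVP, to within 1.2 kcal/mol in eight cases of ten; a single barrier is another matter: its median move, 1.5 kcal/mol, is at least twice the gap's, 0.5 kcal/mol; how true either level is lies outside these numbers.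

This pair's own move of the gap, 0.2 kcal/mol, lies within the 1.2 kcal/mol of eight in ten; and the order stands: the lower barrier is the formyl member's at B3LYP/def2-SVP and at B3LYP-D3(BJ)/def2-SVP.

How often such an estimate holds was counted on some computed cases of the class; for further cases it may hold less often.

B3LYP-D3(BJ)/def2-SVP puts the barriers too low: on the same geometries ωB97M-V/def2-TZVP gives 30.9 kcal/mol for the tert-butoxy member and 27.9 kcal/mol for the formyl member.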